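At the reactant end of the path no bond has started to change, and the whole step can be read off the labelled structures: `CC(=O)c1ccc(/[C:1](=[N:3]\C)[N:5]=[N+:9]=[N-:6])cc1>>CC(=O)c1ccc(-[c:1]2[n:3](C)[n:6][n:9][n:5]2)cc1`. As drawn, from left to right, this step is an azide-tetrazole ring closure.

What is the reactant? It is an open-chain molecule built around one carbon, C1, which carries three substituents. A double bond joins C1 to N3. A single bond joins C1 to N5, the near end of an azide chain that runs on through N9 to N6. The third substituent on C1 is a benzene ring, and that ring has an acetyl group at the position opposite C1.

What sits on the nitrogen atoms? N3 carries a methyl group. As drawn, that methyl group stands on the same side of the N3-C1 double bond as the benzene ring, and the azide chain stands on the other side. N9 carries the formal positive charge and N6 the formal negative one. N6 is the terminal atom of the chain and bears no substituent.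

Where does the chain end up? The product has a five-membered ring of one carbon and four nitrogen atoms. Going round it from C1, the atoms run N3, N6, N9, N5 and back to C1. So N6, the free end of the chain, has to reach N3.

Which bonds change? N3-N6 forms; it is the one new bond of the step, and it closes the ring. No bond breaks as drawn, so the product keeps every atom of the reactant. In a drawing of the ring with localised double bonds, N3-C1 and N5-N9 each drop to a single bond and C1-N5 rises to a double bond.

What stays untouched? None of the bonds within the benzene ring or the acetyl group changes. The benzene ring stays on C1, and the methyl group stays on N3.

What does the product bear at these atoms? The methyl group and the benzene ring now sit on neighbouring ring atoms, N3 and C1. N5 is the other ring neighbour of C1, and N6 is the other ring neighbour of N3. Neither N5 nor N6 bears a substituent, and N9 lies between them. The product is drawn with no formal charges.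

How far a bond has come means the share that it has made of its change in Wiberg bond order between the path's two ends; energies are electronic, at B3LYP-D3(BJ)/def2-SVP, in the gas phase, counted from the minimum at the reactant end of the path. The barrier comes to 13.1 kcal/mol, the reaction energy to -18.1 kcal/mol. The saddle point has N3-N6 at 2.20 Å (bond order 0.32). 23%: so far the forming bond has come at the saddle point; over 382 steps of the class, computed alike, the median is 36%, and the middle eight tenths run from 23% to 39%: this step lies at the lower edge of that span, within a point of its end. Cut in two at their median reaction energy, +0.9 kcal/mol, these steps part so: the half with the lower reaction energies has its saddle points at a median of 25%, the other half at 38%: in this class the bonds have come less far at the saddle points of the steps with the lower reaction energies; this step is of the half with the lower reaction energies. Beside two other classes computed alike, from the most downhill on, each with its median reaction energy and the median of how far the bonds have come at its saddle points: a retro-Diels-Alder loss of dinitrogen from a 3,6-dihydropyridazine to a diene, 274 steps: -31.5 kcal/mol, 38%; a [2+2] cycloaddition of a ketene with a carbonyl compound to a beta-lactone, 342 steps: -30.7 kcal/mol, 34%; this step's class, 382 steps: +0.9 kcal/mol, 36%. On a next step of this step's class allow for 13 points to either side of the class's median: eight of ten or more of its steps lie within that; less far the lower that next step's reaction energy. At the more reliable ωB97M-V/def2-TZVP the median reaction energy for this step's class would be about -5 kcal/mol in place of +0.9 kcal/mol, so over half of the steps counted for it are downhill, not uphill.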